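`c1cc(cnc1)CN(S(=O)(c1ccc(cc1)OC)=O)[C@@H]([C:8](=O)[O-:2])C(C)C.[CH3:6][Cl:7]`

O2-C6 and C6-Cl7 are the two bonds at stake in `c1cc(cnc1)CN(S(=O)(c1ccc(cc1)OC)=O)[C@@H]([C:8](=O)[O-:2])C(C)C.[CH3:6][Cl:7]>>C([C@H]([C:8]([O:2][CH3:6])=O)N(Cc1cnccc1)S(=O)(c1ccc(OC)cc1)=O)(C)C.[Cl-:7]`. O2-C6 forms between a carboxylate oxygen of the substrate and the methyl carbon of the chloromethane, and C6-Cl7 breaks. In the reactants O2 bears the formal negative charge; in the products that charge stands on Cl7, and O2 links C8 to C6 in a methyl ester. The change drawn is a halide displacement at carbon by a carboxylate. How high is the saddle point between these two sides? How does that height depend on the kind of energy, and on the zero chosen for the count? A neural network potential named OrbMol v2 gave energies and geometries. Here, the scale is gas-phase electronic energy, from the isolated molecules, where nothing else is named.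

Bare electronic energy comes first: this step has an 11.9 kcal/mol barrier, in electronic energy, above the separate molecules. Free energy is the next kind on hand, with low modes treated after Grimme: each vibration receives an entropy between that of a harmonic oscillator and that of a free rotor, the softer vibrations standing closer to the rotor, while zero-point energy and enthalpy stay harmonic. With that treatment this step has a 24.2 kcal/mol barrier, in free energy (low modes treated after Grimme, 1 atm and 298 K), above the separated molecules. Put as a shift, free energy instead of electronic energy lifts the barrier from the isolated molecules by 12.3 kcal/mol. The path was traced from one initial conformer.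

A barrier also needs a zero. Two partners offer two of them: the molecules apart, or the minimum in which the pair lies in contact. What does the second choice give? In electronic energy the step then has a 21.8 kcal/mol barrier, in electronic energy, above the two partners' complex. The distance between the two zeros is plain from this: from the partners' complex the electronic barrier is 9.9 kcal/mol higher than from the separate molecules. The free-energy counterpart is a 23.2 kcal/mol barrier, in free energy, above the complex of the two partners. The potential was fitted to ωB97M-V in def2-TZVPD.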